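Let us start with what we can read off the two molecules as drawn. On the board stand `C[C:2]#[N+:3][CH2-:1]` and `CCC(=O)/[CH:8]=[CH:4]\C`. In the three-atom unit, C1 is a methylene end with a formal negative charge. It is joined to N3, which bears a formal positive charge, and N3 is triple-bonded to C2, which carries a methyl group. Now the partner with the double bond. C8 carries the propanoyl group, C4 carries a methyl group, and each of these two carbons also has one hydrogen. Each end of the three-atom unit can meet either end of the double bond, so we have a fork.

One branch is the propanoyl-bearing carbon at substituted carbon path, `C[C:2]#[N+:3][CH2-:1].CCC(=O)/[CH:8]=[CH:4]\C>>CCC(=O)[C@H:8]1[C:2](C)=[N:3][CH2:1][C@H:4]1C`. Here C2-C8 forms and C1-C4 forms. The other branch is the propanoyl-bearing carbon at unsubstituted carbon path, `C[C:2]#[N+:3][CH2-:1].CCC(=O)/[CH:8]=[CH:4]\C>>CCC(=O)[C@@H:8]1[CH2:1][N:3]=[C:2](C)[C@@H:4]1C`. Here C2-C4 forms and C1-C8 forms. On both branches C4-C8 drops to a single bond. Each product holds a five-membered ring with one carbon-nitrogen double bond. What differs is the neighbour of the propanoyl-bearing carbon in the ring: the methyl-bearing C2 on one branch, the methylene C1 on the other.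

What should we look for from the structures alone? The forecaster reasoned that C1 would be the electron-rich, nucleophilic end of the unit and C2 the electron-poor end, but was probably mistaken, as the nucleophilic end of a simple nitrile ylide is usually the nitrile carbon, here C2. It argued that the carbonyl group would polarise the double bond. The forecaster expected C4 to be the electrophilic site and C8 to be the site that best carries negative charge. From its premise about C1 and C2, the forecaster judged that C1 meeting C4 and C2 meeting C8 would be the natural electronic match, and that the reverse pairing would have neither forming bond well lined up. The forecaster thought that the methyl groups on C2 and C4 would be pushed against each other on the reverse pairing. The forecaster reasoned that both effects would point the same way. The forecaster expected that the propanoyl-bearing carbon at substituted carbon path would have the lower barrier, and it guessed the size of the gap as well.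

What follows is electronic energy at ωB97M-V/def2-TZVP on geometries from B3LYP-D3(BJ)/def2-SVP in the gas phase, with each barrier counted from the separated molecules, wherever nothing else is named. On the order of the two barriers, the blind forecast that the propanoyl-bearing carbon at substituted carbon path would have the lower barrier does not hold: the barrier in electronic energy above the separated molecules at ωB97M-V/def2-TZVP//B3LYP-D3(BJ)/def2-SVP in the gas phase on the propanoyl-bearing carbon at substituted carbon path, 2.3 kcal/mol, is higher than that on the propanoyl-bearing carbon at unsubstituted carbon path, 0.3 kcal/mol. The blind forecast of 4.0 kcal/mol for the gap by which the propanoyl-bearing carbon at substituted carbon path would lie below the other, both barriers taken in electronic energy above the separated molecules at ωB97M-V/def2-TZVP//B3LYP-D3(BJ)/def2-SVP in the gas phase, came out 6.0 kcal/mol too large.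

Now we walk each branch to its saddle point. Bond orders are Wiberg bond orders in the IAO basis and charges are IAO charges, at B3LYP-D3(BJ)/def2-SVP. The transition state is early in both paths. Both transition states are s-cis, with the oxygen of the carbonyl group on the same side of its bond to C8 as the double bond. Looking at the two new bonds, C2-C8 has covered 15% of the way to its product bond order at the transition state of the propanoyl-bearing carbon at substituted carbon path, and C1-C4 has covered 27% of the way to its product bond order. On the other branch, C2-C4 has covered 25% of the way to its product bond order at the transition state of the propanoyl-bearing carbon at unsubstituted carbon path, and C1-C8 has covered 13% of the way to its product bond order.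

Now we can set the two branches side by side. The propanoyl-bearing carbon at unsubstituted carbon path is favoured over the propanoyl-bearing carbon at substituted carbon path, of the paths computed. Put as a gap, the barrier in electronic energy above the separated molecules at ωB97M-V/def2-TZVP//B3LYP-D3(BJ)/def2-SVP in the gas phase of the propanoyl-bearing carbon at substituted carbon path lies 2.0 kcal/mol above that of the propanoyl-bearing carbon at unsubstituted carbon path.

Where do the two saddle points differ in charge? The two paths are about the same in the charge on C2 and the charge on C1, all at the transition state. The contrast stands on the two carbons of the double bond, where we read -0.22 e on C8 at the transition state of the propanoyl-bearing carbon at substituted carbon path beside -0.10 e on C4. The other branch shows -0.25 e on C8 at the transition state of the propanoyl-bearing carbon at unsubstituted carbon path beside -0.08 e on C4.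

How do the two products compare? The reaction energy in electronic energy between the separate, relaxed molecules of the two sides at ωB97M-V/def2-TZVP//B3LYP-D3(BJ)/def2-SVP in the gas phase on the propanoyl-bearing carbon at unsubstituted carbon path, -76.7 kcal/mol, and that on the propanoyl-bearing carbon at substituted carbon path, -76.5 kcal/mol, are about the same. One more comparison of the saddle points remains for the board. The barrier in electronic energy above the separated molecules at B3LYP-D3(BJ)/def2-SVP in the gas phase on the propanoyl-bearing carbon at unsubstituted carbon path, -2.8 kcal/mol, is lower than that on the propanoyl-bearing carbon at substituted carbon path, -0.4 kcal/mol.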